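`C[C@@]1(N2CCCCC2)c2ccccc2CC[C:3]1=[O:5].[RuH:1]1<-2<-3<-4<-5<-6(<-[NH:4](CC[O]1)C)<-[cH]1[cH]2[c]3([cH]6[cH]5[c]14C(C)C)C`

The hydride H1 and the nitrogen N4, which bears H4 and a methyl group, sit directly on ruthenium Ru1 in this step: `C[C@@]1(N2CCCCC2)c2ccccc2CC[C:3]1=[O:5].[RuH:1]1<-2<-3<-4<-5<-6(<-[NH:4](CC[O]1)C)<-[cH]1[cH]2[c]3([cH]6[cH]5[c]14C(C)C)C>>C[C@@]1(N2CCCCC2)c2ccccc2CC[C@@H:3]1[OH:5].[Ru:1]1<-2<-3<-4<-5<-6([N:4](CC[O]1)C)<-[cH]1[cH]6[c]5([cH]2[cH]4[c]13C(C)C)C`. The partner is a ketone: C3 and O5 form its carbonyl group, C3 belongs to a six-membered ring fused to a benzene ring, and the carbon bonded to C3 carries a methyl group, that benzene ring and a saturated six-membered ring through its nitrogen. At the start Ru1 bears cymene and an amino alkoxide. The step is a transfer of two hydrogens, one from ruthenium and one from nitrogen, to a carbonyl group. As drawn, C3-H1 and O5-H4 form, and Ru1-H1 and N4-H4 break. The structures and energies were produced by the neural network potential OrbMol v2. The two drawn molecules lie together as one complex at the start and at the end.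

The forecaster was given the drawing, the kind of step, the method and a note on the starting form, but no number. The forecaster reasoned that H1 and H4 stood in a nearly parallel arrangement, which let the carbonyl group accept both in one concerted outer-sphere step, with C3-H1 forming well ahead of the proton transfer. It judged that a hydrogen bond from H4 to O5 polarized the carbonyl group, and that the electron-rich cymene ring and the anionic alkoxide arm made the hydride basic, both of which favoured a low barrier. Against this it weighed the crowded ketone: it reasoned that C3, a dialkyl carbonyl carbon, was less electrophilic than that of an aryl ketone (a mistake, since conjugation generally makes an aryl ketone the less electrophilic), and that the quaternary carbon bonded to C3 hindered approach to the cymene-capped metal and added strain as C3 pyramidalized. Measured from a hydrogen-bonded starting complex, it expected a modest barrier. For the energy of the step it reasoned that the bonds traded came close to balance, that amido and alkoxide donation stabilized the unsaturated metal, and that a hydrogen bond from the product alcohol to the amido nitrogen or the alkoxide oxygen tilted the balance slightly downhill. At the saddle point it expected C3-H1 still to be long and Ru1-H1 to be stretched only modestly.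

The geometry of the saddle point comes first, beginning with the hydride. C3-H1 is 1.21 Å in the transition state; for C3-H1 in the transition structure the guess came to 1.55 Å, 0.34 Å too long. At the transition state Ru1-H1 measures 1.93 Å; the guess for Ru1-H1 in the transition state, 1.71 Å, turned out 0.22 Å too short. For the proton, N4-H4 stands at 1.17 Å in the transition state, and O5-H4 stands at 1.33 Å at the transition state. O5-C3 is 1.33 Å at the saddle point, and Ru1-N4 is 2.10 Å in the transition state. The angle Ru1-H1-C3 is 151° in the transition state, and the angle N4-H4-O5 is 170° at the saddle point. At the saddle point the hydride lies nearer to carbon than to the metal but still bridges both, and the proton is on the move. A stop on the way, at an ion pair in which only the hydride has moved, is not ruled out by this method, and it would mean a second saddle point. No bond lengths are given for the start and the end, as too few were checked.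

The energies of the same path follow. OrbMol v2 was fitted to ωB97M-V/def2-TZVPD; a small network trained at that level on like steps corrected the electronic energies. Zero-point energy is missing from the electronic energies, and a hydrogen moves in this step. Barriers count from the first minimum, as gas-phase electronic energy. The step takes a climb of 12.2 kcal/mol to the saddle point. Only one starting conformer and arrangement of the partners was followed. The guess for the barrier, 9.0 kcal/mol, lay 3.2 kcal/mol too low. The step ends 2.7 kcal/mol above its start, and the end state faces an activation barrier of 9.5 kcal/mol for the way back. The forecast of -3.0 kcal/mol for the end minus the start turned out 5.7 kcal/mol too low.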